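`CC[CH:2]=[C:8]=O.Fc1cc(F)cc([CH:3]=[O:6])c1>>CC[C@H:2]1[C:8](=O)[O:6][C@@H:3]1c1cc(F)cc(F)c1`

`O=[C:8]=[CH:2]F.Fc1cc(F)cc([CH:3]=[O:6])c1>>O=[C:8]1[C@@H:2](F)[C@H:3](c2cc(F)cc(F)c2)[O:6]1`

One class holds both reactions shown: taken from left to right as drawn, either one is a [2+2] cycloaddition of a ketene with a carbonyl compound to a beta-lactone.

The aldehyde is common to both reactions: a difluorophenyl ring bears C3, which is doubly bonded to O6. On the left-hand side of the ethyl member, this aldehyde stands beside a ketene with an ethyl group on C2. On the left-hand side of the fluoro member, it stands beside a ketene with a fluorine atom on C2. In each ketene, C2 is doubly bonded to C8, and C8 is doubly bonded to its oxygen atom. The right-hand side of either member is a single molecule containing a four-membered lactone ring. Its ring atoms run in the order C2, C3, O6, C8. The right-hand side has two bonds that the left-hand side lacks: C2-C3, which joins the substituted ketene carbon to the aldehyde carbon, and C8-O6, which joins the central ketene carbon to the aldehyde oxygen. C2-C8 drops to a single bond. C3-O6 drops to a single bond. The one group that is changed is the substituent on C2: an ethyl group in the ethyl member, a fluorine atom in the fluoro member. On the left-hand side it sits on C2, an atom of the ketene double bond. On the right-hand side it sits on C2 as a ring atom, bonded to both C3 and C8. On either side, then, the changed group stands directly on an atom whose bonds change.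

What is compared throughout is the electronic reaction energy in the gas phase; reactants and products keep the structures optimised at B3LYP-D3(BJ)/def2-SVP, at whichever level their energy is computed; a difference of 1.0 kcal/mol or less is too close to call; above that, the lower reaction energy is the more negative or less positive one; right-hand side less left-hand side, taken between the separate, relaxed molecules of the two sides: that is either member's reaction energy.

At M06-2X/def2-TZVP the ethyl member shows a reaction energy of -30.5 kcal/mol, the fluoro member one of -40.7 kcal/mol, so that the fluoro member lies 10.2 kcal/mol lower.

The ethyl member has a reaction energy of -32.5 kcal/mol at ωB97M-V/def2-TZVP, the fluoro member one of -42.1 kcal/mol: the fluoro member is lower in reaction energy by 9.6 kcal/mol.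

The difference, the fluoro member's reaction energy less the ethyl member's, is what a formal exchange would cost or give: the fluoro member's reaction forwards together with the ethyl member's backwards.

On going from M06-2X/def2-TZVP to ωB97M-V/def2-TZVP the reaction energy of the ethyl member shifts by -2.0 kcal/mol, the one of the fluoro member by -1.4 kcal/mol; the difference was -10.2 kcal/mol and becomes -9.6 kcal/mol: a change of 0.6 kcal/mol.

For this class the count runs over 461 pairs, which draw on 357 reactions: by size, reaction energies shift by 1.6 kcal/mol in the median and differences change by 0.3 kcal/mol; eight in ten differences change by no more than 0.5 kcal/mol; a lower member is named at M06-2X/def2-TZVP in 388 pairs; at ωB97M-V/def2-TZVP that member stays lower in 384, gives way in none, and the call is too close in 4; that count includes this pair.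

If a further pair from the class is to be judged, the difference at ωB97M-V/def2-TZVP can be put equal to the one at M06-2X/def2-TZVP, a rule that is off by 0.5 kcal/mol or less eight times out of ten; the lower member stays the lower in 384 of 388 pairs that can be ranked; single reaction energies are shifted at least twice as much, 1.6 kcal/mol against 0.3 kcal/mol in the median; the accuracy of either level is not what these counts test.

This pair's own difference changes by 0.6 kcal/mol between the two settings, outside the rule's 0.5 kcal/mol; and the fluoro member keeps the lower reaction energy from M06-2X/def2-TZVP to ωB97M-V/def2-TZVP.

How often such an estimate holds was counted on some computed cases of the class; for further cases it may hold less often.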